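A: Begin with what the forecaster could see. It had the drawn structures, the list of bonds that change, the level and the medium. It had no energy, no length and no bond order from the calculation.

B: And the structures themselves?

A: The reactant is `N#C[C@@H](O)C=O`, with labels `O[C@H:2]([C:3]#[N:4])[CH:8]=[O:9]`. C2 carries a hydroxyl group, the cyano group made of C3 and N4, and the formyl group made of C8, H8 and O9. The products are `[C-]#[O+]` and `N=C=CO`.

B: Then the bookkeeping is short. C8-H8 breaks, C2-C8 breaks, and N4-H8 forms. The formyl carbon leaves with its oxygen, and its hydrogen ends on nitrogen.

A: Yes, and the reacting atoms close a ring of five: H8, C8, C2, C3 and N4.

B: How did the forecaster get from that ring to a barrier?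

A: The forecaster reasoned that a ring of this size should be a costly one for handing a hydrogen across. It thought that cutting a carbon-carbon single bond unaided would be expensive. It also expected the nitrogen of a cyano group to be a reluctant taker of hydrogen.

B: Anything on the other side of the ledger?

A: The forecaster argued that the departing diatomic fragment should be very stable, and that the hydroxyl group on C2 would help the other product. It expected the breaking bonds to loosen jointly, so that the cost should stay below that of a plain bond cleavage.

B: And the geometry of the saddle point?

A: The forecaster pictured the bond between C2 and C8 as the further broken of the two. It expected the bond between C8 and H8 to be stretched yet still partly intact. Since it thought the bond changes would be synchronous and the products only moderately stabilized, it expected a central transition state.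

B: Now the calculation. Lengths, please.

A: At the start the calculation gives C8-H8 measuring 1.11 Å at the reactant end of the path and C2-C8 measuring 1.54 Å. At the saddle point it gives 1.31 Å for N4-H8 and 1.43 Å for C8-H8 and 2.18 Å for C2-C8 at the transition state.

B: How far has each bond changed? Say what is being counted.

A: A word on definitions: bond orders are Wiberg bond orders in the IAO basis and charges are IAO charges, at B3LYP-D3(BJ)/def2-SVP. By that count C8-H8 stands at 49% of its change in bond order at the transition state, and N4-H8 stands at 47% of its change in bond order. For the carbon-carbon bond, C2-C8 stands at 62% of its change in bond order.

B: What of the two bonds to hydrogen against each other?

A: The calculation finds that C8-H8 and N4-H8 are about equally far along at the transition state, and along the path C8-H8 and N4-H8 change together.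

B: And the overall shape?

A: According to the calculation the path has a single stage, with a synchronicity of 0.91 at the transition state. On average, the three forming and breaking bonds have made 53% of their change in bond order on average at the transition state.

B: The other bonds of the ring?

A: The calculation gives a C2-C3 bond order of 1.34 and a C3-N4 bond order of 2.37. The bond within the leaving fragment shows a C8-O9 bond order of 2.28.

B: Does the travelling hydrogen carry much charge?

A: The calculation gives a charge of 0.12 e on H8 at the reactant end of the path and then a charge of 0.17 e on H8 at the transition state.

B: Energies, then. State the convention.

A: The convention is this: unless something else is named, an energy here is an electronic energy at ωB97M-V/def2-TZVP on geometries from B3LYP-D3(BJ)/def2-SVP in the gas phase, and a barrier is counted from the minimum at the reactant end of the path. The calculation gives a barrier of 55.2 kcal/mol in electronic energy above the minimum at the reactant end of the path at ωB97M-V/def2-TZVP//B3LYP-D3(BJ)/def2-SVP in the gas phase.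

B: And the two ends of the path?

A: Between them the calculation gives a reaction energy of 25.3 kcal/mol in electronic energy between the minima at the two ends of the path at ωB97M-V/def2-TZVP//B3LYP-D3(BJ)/def2-SVP in the gas phase.

B: Go through the guesses one by one. The energy?

A: On the height of the climb, the blind forecast of 58.0 kcal/mol for the barrier in electronic energy above the minimum at the reactant end of the path at ωB97M-V/def2-TZVP//B3LYP-D3(BJ)/def2-SVP in the gas phase came out 2.8 kcal/mol too high.

B: The bond to hydrogen?

A: On that length, the blind forecast of 1.35 Å for C8-H8 at the transition state came out 0.08 Å too short, which counts as a hit.

B: The carbon-carbon bond?

A: There, the forecast of 2.05 Å for C2-C8 came out 0.13 Å too short, which counts as a hit.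

B: And the place of the saddle point on the path?

A: On that, the blind forecast that the transition state would be central holds: this is a central transition state.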